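Let us start with the drawing and look at what sits on the atoms that react: `C[C:8]1=[C:1](C2CCCC2)[CH2:4][C:9](=O)[O:5][CH2:2]1>>C[C:8]([C:1](C1CCCC1)=[CH2:4])=[CH2:2].O=[C:9]=[O:5]`. The step drawn here, read from left to right, is a retro-hetero-Diels-Alder loss of carbon dioxide from a 3,6-dihydro-2-pyranone to a diene. What do you see on the left? You see one six-membered ring of five carbons and one oxygen, a cyclic ester. Walk round it with me. C9 is the carbonyl carbon: it carries its carbonyl oxygen outside the ring and has single bonds to the ring oxygen O5 and to C4. C4 is a methylene group, joined to C9 and to C1. O5 has C2 as its other neighbour, and C2 is a second methylene group, joined to C8. C1 and C8 share the one carbon-carbon double bond of the ring. What sits on that double bond? C1 carries a cyclopentyl group and C8 a methyl group. C4 and C2 carry hydrogens alone.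

Now, which bonds change? How many of the six ring bonds take part? All six, as you can check by going round the ring. Two bonds break: C4-C9 breaks, and C2-O5 breaks. C4-C1 rises to a double bond. C8-C2 rises to a double bond as well. O5-C9 rises to a double bond. C1-C8 drops to a single bond. Does any hydrogen change its atom? None does.

What is new on the right? You now have two molecules. The four carbons C4, C1, C8 and C2 form the diene, with C4 and C2 as its methylene ends, while C1 bears the cyclopentyl group and C8 the methyl group. C9 bears two oxygens, O5 and the old carbonyl oxygen, with a double bond to each, and that is carbon dioxide.

Both barriers count from the reactant at its lowest located minimum, at B3LYP-D3(BJ)/def2-SVP, with geometries and harmonic frequencies of that level, as an ideal gas at 298.15 K and 1 atm; in this class one molecule passes through the saddle point. A Gibbs free energy of activation adds to the electronic barrier the changes in zero-point energy, thermal enthalpy and, times minus the temperature, entropy. In electronic energy 38.2 kcal/mol, in free energy 35.8 kcal/mol: this reaction's correction comes to -2.4 kcal/mol. By itself the entropy term is -0.3 kcal/mol: on one molecule's way to the saddle point, translation and nearly all rotation stay as they were. Four in five of 491 counted reactions of the class show a correction from -2.9 kcal/mol to -1.4 kcal/mol, median -2.2 kcal/mol; here it lies inside that range. A margin of 0.8 kcal/mol around the electronic barrier less 2.2 kcal/mol took in at least four in five of these reactions: keep it for a further reaction. 38.2 kcal/mol less 2.2 kcal/mol leaves 36.0 kcal/mol; computed: 35.8 kcal/mol; the gap, 0.2 kcal/mol, lies inside the margin.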